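The forecaster could see the structures and the bonds that change. It could see no number of the calculation. Here is the step as drawn: `c1(ccccc1)-c1cc(n([CH2:6][C@@H:9](COc2ccccc2)[O:7][C:4](C)=[O:1])n1)C(=O)OCC>>c1ccccc1OC/[CH:9]=[CH:6]\n1nc(cc1C(=O)OCC)-c1ccccc1.[OH:1][C:4](C)=[O:7]`. Read left to right, the step is a loss of acetic acid from an acetate.

I read the reactant. C6 carries H6 and sits on a ring nitrogen. C9 carries O7 and the phenoxymethyl group. O7 belongs to the acetate, and O1 is its carbonyl oxygen on C4. Two bonds break, C9-O7 and C6-H6. One bond forms, O1-H6. C6-C9 becomes double. O7-C4 turns into a double bond, and C4-O1 becomes single.

I take the forecaster's reasoning now. The forecaster pictured O1 reaching around to take H6 from C6. It reasoned from the barriers of simple secondary acetates. It thought the phenoxymethyl group on C9 would withdraw electrons and destabilise positive charge there, so the barrier should go up slightly. It expected the ring nitrogen on C6 to make H6 noticeably more acidic. It expected conjugation of the new double bond with the ring too, and that should bring the barrier down somewhat. The forecaster judged that forming the cis alkene should add a little back. From these effects it guessed one figure for the barrier.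

For the geometry, the forecaster expected H6 close to the middle between C6 and O1. It reasoned that H6 would be relatively acidic and that the acetate oxygen would be strongly basic once the carbon-oxygen bond had largely broken. The proton should then sit slightly past the middle. On that it guessed a length for C6-H6 and a length for O1-H6.

I turn to the calculation. Both energies and geometries come from OrbMol v2, which is a neural network potential. The potential aims to copy ωB97M-V in def2-TZVPD. A small network taught on similar steps at the potential's target DFT level corrected the electronic energies. Gas-phase electronic energy is meant, counted from the starting minimum.

How high is the climb? I get a barrier that comes to 51.0 kcal/mol. The blind guess of 45.0 kcal/mol for the barrier lay 6.0 kcal/mol too low. For the whole step I note an energy change of 13.5 kcal/mol from one end of the path to the other, where the products remain together as one complex. One starting conformer underlies the barrier.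

Now the bonds. The Wiberg bond orders stem from GFN2-xTB. I read a bond order of 0.39 for C9-O7 at the saddle point and a bond order of 1.34 for C6-C9. The acetate unit shows a bond order of 1.39 for C4-O1 and a bond order of 1.46 for O7-C4. Around the hydrogen I find a bond order of 0.39 for C6-H6 and a bond order of 0.43 for O1-H6.

Lengths next. I take the carbon-oxygen bond that breaks. The reactant has C9-O7 measuring 1.43 Å at the path's start. The saddle point has C9-O7 of length 1.92 Å at the saddle.

Now the bond that H6 leaves. The reactant has a C6-H6 distance of 1.09 Å at the reactant end. The saddle point has C6-H6 of length 1.37 Å. The forecast of 1.33 Å for C6-H6 ended up 0.04 Å too short.

One bond remains, the one that H6 makes. The product has an O1-H6 length of 0.97 Å in the path's last minimum. The saddle point has an O1-H6 separation of 1.23 Å. The forecast of 1.27 Å for O1-H6 came out 0.04 Å too long. Zero-point energy is not part of the electronic energies, and a hydrogen moves in this step.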